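Let us start with what sits around the reacting atoms in `CCO/[CH:7]=[CH:3]/[CH2:8][O:5][C:4](C)=[CH2:2]`. At one end of the chain we have C7, which carries an ethoxy group and is doubly bonded to C3. C3 is joined to the methylene carbon C8, and C8 is bonded to the oxygen O5. Beyond O5 comes C4, which carries a methyl group and is doubly bonded to the terminal methylene carbon C2. So the chain runs C2, C4, O5, C8, C3, C7, and a line drawn on the board from C2 to C7 closes a ring of six atoms.

Let us write the whole change down: `CCO/[CH:7]=[CH:3]/[CH2:8][O:5][C:4](C)=[CH2:2]>>CCO[C@H:7]([CH2:2][C:4](C)=[O:5])[CH:3]=[CH2:8]`. C2-C7 forms and O5-C8 breaks. C4-O5 rises to a double bond, and C8-C3 rises to a double bond. C2-C4 drops to a single bond, and C3-C7 drops to a single bond. What we get is `[CH2:8]=[CH:3][C@@H:7]([CH2:2][C:4](C)=[O:5])OCC`, a ketone in which C7 keeps its ethoxy group and also bears a vinyl group.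

Where, then, is the fork? It does not lie in the bonds, for both paths make and break the very same ones and start and end with the same structures. The two paths go by the names chair and boat, after the shape of the six-membered ring at the transition state.

What should a shape do here? The forecaster reasoned that the chair would let the ethoxy group on C7 sit pseudo-equatorial. It thought that the two partial pi systems would overlap there free of eclipsing. In a boat the two fragments would lie on top of one another, with their ends eclipsed. The methyl group on C4 and the ethoxy group on C7 would be pushed toward each other. The forecaster argued that nothing in this open chain would enforce a boat. It judged that the ethoxy group would act equally on both geometries. The forecaster expected that the chair path would have the lower barrier. It expected a gap of the size usual for an unconstrained open-chain case of this kind.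

What follows is electronic energy at ωB97M-V/def2-TZVP on geometries from B3LYP-D3(BJ)/def2-SVP in the gas phase wherever nothing else is named, with each barrier counted from the reactant at its lowest located minimum. The blind forecast that the chair path would have the lower barrier holds: the barrier in electronic energy above the reactant at its lowest located minimum at ωB97M-V/def2-TZVP//B3LYP-D3(BJ)/def2-SVP in the gas phase on the chair path, 32.7 kcal/mol, is lower than that on the boat path, 36.1 kcal/mol. As for the size of the separation, the blind forecast of 5.5 kcal/mol for the gap by which the chair path would lie below the other, both barriers taken in electronic energy above the reactant at its lowest located minimum at ωB97M-V/def2-TZVP//B3LYP-D3(BJ)/def2-SVP in the gas phase, came out 2.1 kcal/mol too large. Setting the two paths side by side, the barrier in electronic energy above the reactant at its lowest located minimum at ωB97M-V/def2-TZVP//B3LYP-D3(BJ)/def2-SVP in the gas phase of the boat path lies 3.4 kcal/mol above that of the chair path. The chair path is favoured over the boat path, of the paths computed. We can take a second look at the two saddle points with the functional that built them: the barrier in electronic energy above the reactant at its lowest located minimum at B3LYP-D3(BJ)/def2-SVP in the gas phase on the chair path, 26.8 kcal/mol, is lower than that on the boat path, 29.5 kcal/mol. Both paths end in the one product, and the reaction energy in electronic energy between the separate, relaxed molecules of the two sides at ωB97M-V/def2-TZVP//B3LYP-D3(BJ)/def2-SVP in the gas phase on the chair path, -16.5 kcal/mol, and that on the boat path, -16.5 kcal/mol, are about the same.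

Now let us walk up to each saddle point and look at the bonds. By bond order is meant the Wiberg bond order in the IAO basis, at B3LYP-D3(BJ)/def2-SVP. In the calculation, the chair path arrives at C2-C7 at 2.37 Å and O5-C8 at 2.02 Å at the chair transition state. The two forming and breaking bonds have made 46% of their change in bond order on average. At the chair transition state, C2-C7 is less advanced than O5-C8.

We do the same on the board for the other shape. The optimised boat structure has C2-C7 at 2.44 Å and O5-C8 at 2.07 Å at the boat transition state. The two forming and breaking bonds have made 47% of their change in bond order on average. At the boat transition state, C2-C7 is less advanced than O5-C8.

Now the two go side by side, one question at a time. How far have the bonds come overall? The mean share of their change in bond order that the two forming and breaking bonds have made at the chair transition state, 46%, and that at the boat transition state, 47%, are about the same. Where do the saddle points sit along their paths? The transition state is central in both paths. How evenly do the two bonds change? The synchronicity at the boat transition state, 0.59, is smaller than that at the chair transition state, 0.66. What about the breaking bond? O5-C8 at the chair transition state, 2.02 Å, is shorter than that bond at the boat transition state, 2.07 Å.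

Does the barrier go along with the distance across the forming bond at the transition state?

In this pair the lower barrier in electronic energy above the reactant at its lowest located minimum at ωB97M-V/def2-TZVP//B3LYP-D3(BJ)/def2-SVP in the gas phase goes with the shorter C2-C7 distance at the transition state.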